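I begin with the groups next to the metal, and I keep the whole step in view: `CC(=O)C1([C:6](C)=[O:3])SCC(N(C)C)CS1.[RuH:4]<-1<-2<-3<-4<-5<-6(<-[cH]7[cH]2[cH]6[cH]5[cH]4[cH]73)[O]CC[NH:1]1C>>CC(=O)[C@]1([C@H:6](C)[OH:3])SC[C@H](N(C)C)CS1.[Ru:4]1<-2<-3<-4<-5<-6(<-[cH]7[cH]6[cH]5[cH]4[cH]3[cH]72)[N:1](C)CC[O]1`. An arrow in the drawing shows a ligand atom that lends electrons to the metal, and neighbouring carbons with arrows are held side-on as one unit. The ruthenium is Ru4, the only metal here. The ligands of Ru4 at the start include benzene and an amino alkoxide. I look for the hydrogens on that side. H4 sits on Ru4 itself, as a hydride. H1 sits on N1, and N1 also carries a methyl group and the chain that ends at the oxygen on Ru4. Together they make a chelate ring with the metal. OrbMol v2 (a neural network potential) yielded the coordinates and energies. Now I turn to the other molecule. It has a dithiane ring, with a dimethylamino group on the carbon between the two methylene groups. The ring carbon between the sulfur atoms holds two acetyl groups. I pick the labelled one: C6 is its carbonyl carbon and O3 its oxygen. The second acetyl group stays as drawn. C6 and O3 are my target. The step is the reduction of a carbonyl group by a ruthenium hydride and the amine bound beside it. As drawn, C6-H4 and O3-H1 form while Ru4-H4 and N1-H1 break. At the end C6 holds a methyl group, the ring carbon and a hydroxyl group, and it is a stereocentre. N1 stays on Ru4 as an amide, in a ring with the oxygen. At the start and at the end the two drawn molecules make up a single complex.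

The drawing leaves me questions. How far has each bond gone at the transition state? Do H4 and H1 travel together, or does one go ahead of the other? Is there one saddle point on the way, or could there be two? What does the crossing cost, and where does the end lie against the start?

No bond lengths are given for the start and the end, as too few were checked. I go to the middle of the step. Hydride first. Ru4-H4 measures 1.74 Å in the transition state, and C6-H4 is 1.47 Å at the transition state. Now the proton. N1-H1 is 1.04 Å in the transition structure, and O3-H1 is 1.70 Å at the transition state. Now the carbonyl group and the nitrogen on the metal. O3-C6 is 1.26 Å at the transition state, and Ru4-N1 is 2.14 Å at the saddle. Last, the angles. At the saddle point the angle Ru4-H4-C6 comes to 150°, and at the saddle point the angle N1-H1-O3 comes to 161°. At this saddle point the hydride is in motion, and the proton is still on nitrogen. A stop on the way, at an ion pair in which only the hydride has moved, is not ruled out by this method, and it would mean a second saddle point.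

Now the energies. OrbMol v2 approximates ωB97M-V/def2-TZVPD; a small network trained at this level on similar steps corrected the electronic energies. Zero-point energy is not part of the electronic energies, while a hydrogen moves in this step. Barriers count from the starting form, as gas-phase electronic energy. For the crossing I read a saddle point 8.4 kcal/mol above the start. One conformer and arrangement of the partners was followed, and a lower one is not ruled out. The second minimum sits 2.6 kcal/mol below the first. Just this one step of the cycle was computed.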